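The forecaster saw the two drawn structures, the bonds that change, the level and the medium; it saw no energy, no length and no bond order. The reactant `N/[CH:7]=[C:1](\O)[C:4](=O)[CH2:3]O` is an open chain. C7 bears the amino group and is joined by a double bond to C1, which bears a hydroxy group. C1 is bonded to the carbonyl carbon C4, and C4 carries the hydroxymethyl carbon C3. In the product `N[CH:7]1[C:4](=O)[C:1]1(O)[CH2:3]O` the atoms C7, C4 and C1 make a three-membered ring, and C3 is attached to C1. To get there, C3-C1 forms, C4-C7 forms and C3-C4 breaks, all in the same step.

The forecaster pictured C3 as a bridging carbon between C4 and C1 while the ring closes. It reasoned that the amino and hydroxy groups would push electron density along the chain toward C4 (a mistake for the hydroxy group on C1, which pushes toward C7), and that this should help both the ring closure and the departure of C3. It thought that the hydroxy group on C3 would give the migrating carbon little support. The forecaster judged that the small ring with its carbonyl group and the loss of the conjugated chain should make the product costly in energy. It therefore expected a saddle point that looks like the product. For the bridge it expected two stretched partial bonds to C3 of almost equal length, and it guessed that the breaking one would be somewhat the shorter. The forecaster reasoned that the reorganisation of three bonds and the building of the small ring should make the barrier high.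

The geometry comes first. At the saddle point the reacting atoms form a ring of four atoms, and the optimised structure has C3-C1 measuring 2.37 Å at the transition state. The forecast of 2.10 Å for C3-C1 is 0.27 Å shorter than the calculated value. The bond that C3 gives up starts as C3-C4 measuring 1.53 Å at the reactant end of the path, and the saddle point shows C3-C4 measuring 1.97 Å at the transition state. For this bond, the forecast of 2.00 Å for C3-C4 is 0.03 Å longer than the calculated value and counts as a hit. The ring-closing contact appears as C4-C7 measuring 1.65 Å, to be set beside C4-C7 measuring 1.48 Å at the product end of the path. The motion across the saddle point has a single imaginary frequency of 393i cm-1, and C3-C4 makes up 91% of the stretching of the three forming and breaking bonds in the imaginary mode.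

How high does the saddle point lie? For the energies, barriers are counted from the minimum at the reactant end of the path; unless something else is named they are given in electronic energy, in the gas phase, at ωB97M-V/def2-TZVP//B3LYP-D3(BJ)/def2-SVP. The product end of the path is reached with a 43.5 kcal/mol reaction energy in electronic energy between the minima at the two ends of the path at ωB97M-V/def2-TZVP//B3LYP-D3(BJ)/def2-SVP in the gas phase. The climb comes out as a barrier of 99.3 kcal/mol in electronic energy above the minimum at the reactant end of the path at ωB97M-V/def2-TZVP//B3LYP-D3(BJ)/def2-SVP in the gas phase. On this number, the blind forecast of 41.0 kcal/mol for the barrier in electronic energy above the minimum at the reactant end of the path at ωB97M-V/def2-TZVP//B3LYP-D3(BJ)/def2-SVP in the gas phase lies 58.3 kcal/mol under the calculated value.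

How far have the bonds come at the top? In what follows, by bond order is meant the Wiberg bond order in the IAO basis, by charge the IAO charge, at B3LYP-D3(BJ)/def2-SVP. Bond by bond, C4-C7 stands at 72% of its change in bond order at the transition state, C3-C4 stands at 57% of its change in bond order and C3-C1 stands at 22% of its change in bond order. In the calculation, the three forming and breaking bonds have made 50% of their change in bond order on average. As to the place of the saddle point on the path, the blind forecast that the transition state would be late does not hold: this is a central transition state.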